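On seeing the four-membered ring, the forecaster thought of a carbanion pushing out an ammonium nitrogen from the carbon next door. The step is `[H]/N=[C:9]1\[C-:1](N)[C:6](C)(C)[N@@H+:3]1C>>[H]/N=[C:9](\[C:1](N)=[C:6](C)C)[NH:3]C`. As drawn, the reactant `[H]/N=[C:9]1\[C-:1](N)[C:6](C)(C)[N@@H+:3]1C` has a ring of four atoms, C1, C6, N3 and C9. C1 carries a formal negative charge and an amino group. N3 carries a formal positive charge, a hydrogen and a methyl group. C6 carries two methyl groups. Outside the ring, C9 is double-bonded to an imine nitrogen. In the product `[H]/N=[C:9](/[NH:3]C)[C:1](N)=[C:6](C)C` the ring is open and no formal charges are drawn. Between the two pictures N3-C6 breaks, and C1-C6 rises to a double bond. N3 stays attached to C9 as a neutral amine nitrogen.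

The forecaster reasoned that the lone pair on C1 would push into the bond to C6 while N3 kept the electron pair of the breaking bond. It reasoned that the opening of a small ring should add to the drive. The forecaster argued that the bond to be broken should be long and weak in the reactant, and that the two methyl groups on C6 should stabilise the new alkene. It reasoned that the separated charges would vanish in the product, and that a charge-separated species with nothing around it to support the charges should lie high above its neutral isomer. The forecaster concluded that the transition state should come early, with a small stretch of the breaking bond and a small barrier.

Now the saddle point itself, where the reacting atoms form a ring of four. The calculation gives an N3-C6 distance of 1.92 Å at the transition state. A word on terms for what comes next: by bond order is meant the Wiberg bond order in the IAO basis, by charge the IAO charge, at B3LYP-D3(BJ)/def2-SVP on the data set's geometries. For the breaking bond the calculation gives N3-C6 with a bond order of 0.53 at the transition state. On how far that is: N3-C6 has made 40% of its change in bond order. The neighbouring ring bonds are found as C1-C6 with a bond order of 1.15 and C9-C1 with a bond order of 1.30. The fourth side of the ring appears as N3-C9 with a bond order of 0.88. On the two atoms that part, the calculation puts C6 with a charge of 0.17 e and N3 with a charge of -0.22 e.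

With the geometry in hand, the question is how high the saddle point stands. On the energies: what follows is electronic energy at B3LYP-D3/TZVP in the gas phase wherever nothing else is named, with each barrier counted from the reactant as the data set optimised it on its own. The RGD1 data set gives the energies, at B3LYP-D3/TZVP; ours, on the set's geometries, are the bond orders and charges, at B3LYP-D3(BJ)/def2-SVP; the set assigned the saddle point to this reaction with a trained classifier, and it reports no path followed from it at a DFT level. The data set lists this step in the opposite direction: the side told here as the reactant is the one that it lists as the product, and the barrier told here is counted from the data set's own energies of the saddle point and of that side. For the ring opening the calculation gives a 12.8 kcal/mol barrier in electronic energy at B3LYP-D3/TZVP in the gas phase (above the reactant as the data set optimised it on its own). For the change from ring to open chain it gives a -49.1 kcal/mol reaction energy in electronic energy at B3LYP-D3/TZVP in the gas phase (between the molecules of the two sides, each as the data set optimised it on its own). Closing the ring again from the open amidine faces, by the calculation, a reverse barrier of 61.8 kcal/mol in electronic energy at B3LYP-D3/TZVP in the gas phase (above the product as the data set optimised it on its own).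

That leaves the three items to be checked one at a time. On the breaking bond: the blind forecast of 1.95 Å for N3-C6 at the transition state came out 0.03 Å too long, which counts as a hit. On the place of the saddle point: the blind forecast that the transition state would be early holds: the saddle point is early. On the height of the climb: the blind forecast of 8.0 kcal/mol for the barrier in electronic energy at B3LYP-D3/TZVP in the gas phase (above the reactant as the data set optimised it on its own) came out 4.8 kcal/mol too low.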